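`Clc1ccccc1[C:5]#[N+:4][N-:3][C:8]1=[C:9]([CH3:10])CCC1`

H10-C5 has to be made and H10-C10 has to be broken in the reaction `Clc1ccccc1[C:5]#[N+:4][N-:3][C:8]1=[C:9]([CH3:10])CCC1>>Clc1ccccc1/[CH:5]=[N:4]/[N:3]=[C:8]1/CCC[C:9]1=[CH2:10]`. As drawn, from left to right, this step is a [1,6] shift of hydrogen from a methyl group, cis to the dipole on the far carbon of the vinyl group, to the nitrile carbon of an N-vinyl nitrile imine, giving an azine. This shift is one of two rival steps of this nitrile imine, and this calculation does not show it to beat the other, ring closure to a 4H-pyrazole. The reactant `[CH3:10][C:9]1=[C:8]([N-:3][N+:4]#[C:5]c2ccccc2Cl)CCC1` is built on a cyclopentene, a five-membered carbocycle with one double bond. That double bond is C9-C8. C8 carries N3, and C9 carries the methyl carbon C10, whose three hydrogens include H10. The nitrile imine unit runs from N3 through N4 to C5: N3 bears the formal negative charge, N4 bears the formal positive charge, and N4-C5 is drawn as a triple bond. C5 is also bonded to a phenyl ring with a chlorine on the ring carbon adjacent to the one attached to C5. From C10 to C5 the chain runs through C9, C8, N3 and N4, six atoms counted with both ends. The product `[CH2:10]=[C:9]1CCC/[C:8]1=[N:3]/[N:4]=[CH:5]/c1ccccc1Cl` has no formal charges. H10 passes from C10 to C5. C5 bears the aryl ring, the former H10 and N4, and N4-C5 is drawn as a double bond. C8-N3 rises to a double bond, which gives the azine chain of C5, N4, N3 and C8. C9-C8 drops to a single bond. C10-C9 rises to a double bond, and C10, left with two hydrogens, is a methylene end outside the ring. The comparison is of electronic energies in the gas phase; both levels are run on one set of geometries, from B3LYP-D3(BJ)/def2-SVP; by reaction energy is meant the difference between the reactant and the product, each at its lowest located minimum. This step's reaction energy is -19.8 kcal/mol at B3LYP-D3(BJ)/def2-SVP and -21.4 kcal/mol at B3LYP-D3(BJ)/def2-TZVP; the shift is -1.6 kcal/mol. Within the class, over 99 counted steps, the median shift is -1.4 kcal/mol, with eight of ten between -1.9 kcal/mol and -0.7 kcal/mol; among those counted, this step lies inside that span. On a further step of the class, take 1.4 kcal/mol off the value at B3LYP-D3(BJ)/def2-SVP, and the result estimates that step's reaction energy at B3LYP-D3(BJ)/def2-TZVP, with a margin of 0.7 kcal/mol, as far as that span reaches from the median; the margin is on the shift between the two levels alone, not on how accurate either level is. For this step the rule yields -19.8 kcal/mol less 1.4 kcal/mol, that is -21.2 kcal/mol, against -21.4 kcal/mol at B3LYP-D3(BJ)/def2-TZVP, a gap of 0.2 kcal/mol, inside the margin; if the 1.4 kcal/mol is left out, the gap comes to 1.6 kcal/mol.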